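The forecaster saw the structures and knew which bonds change. It saw the level and the medium too. It saw no number from the calculation. I start from the same drawing: `C[N:4]1[CH:2]=[C:5](F)[C:6](=O)[C:9]1=[O:7]>>C/[N:4]=[CH:2]/[C:5](F)=[C:6]=O.[C-:9]#[O+:7]`. The step drawn here, read from left to right, is a loss of carbon monoxide from a pyrrole-2,3-dione to an imidoylketene.

Let me read the drawing before anything else. The ring has five members. Going round it, I meet N4, C2, C5, C6 and C9. N4 carries a methyl group. C5 carries the fluorine. C6 and C9 are both carbonyl carbons, and they are bonded to each other. C9 is also bonded to N4. Both bonds that break end at C9, so C9 leaves with O7 as carbon monoxide. The carbon-oxygen bond of that unit goes from double to triple. The four ring atoms that remain open into a chain. N4-C2 rises to a double bond. C6-C5 rises to a double bond. C5-C2 drops to a single bond. That is my list of changes, and I commit to it.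

What would somebody expect from this alone? The forecaster reasoned that C9-C6 should be the weakest link in the ring, since it joins two carbonyl carbons. It expected that bond to stretch furthest. The forecaster thought of N4-C9 as an amide-like bond that should resist breaking. That bond was expected to lengthen only in part. The forecaster reasoned that two strong sigma bonds would have to break while the new pi bonding would be only partly developed. It expected the barrier to come from that imbalance. The forecaster concluded that one bond far along and the other partly broken would give a central transition state.

Now I turn to the calculation. The path runs in one stage. The saddle point has a single imaginary frequency of 148i cm-1.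

How long do the bonds get? I begin with N4-C9. The ring starts with N4-C9 measuring 1.39 Å at the reactant end of the path, and the saddle point shows N4-C9 measuring 2.24 Å at the transition state. The forecast of 1.72 Å for N4-C9 is 0.52 Å shorter than the calculated value.

Now the bond between the two carbonyl carbons. The calculation has C9-C6 measuring 1.58 Å at the reactant end of the path, with C9-C6 measuring 2.26 Å at the transition state. On this second bond, the forecast of 2.15 Å for C9-C6 is 0.11 Å shorter than the calculated value and counts as a hit. But the guess that C9-C6 would stretch furthest does not hold, since N4-C9 lengthens more from its starting value.

That settles the geometry for me. How high is the climb? The level is ωB97X-D/def2-SVP//B3LYP-D3(BJ)/def2-SVP in the gas phase, the energies are given in free energy (harmonic, 1 atm) and a barrier is counted from the reactant at its lowest located minimum, unless something else is named. The step faces a barrier that comes to 48.7 kcal/mol above the reactant at its lowest located minimum, in free energy (harmonic, 1 atm) at ωB97X-D/def2-SVP//B3LYP-D3(BJ)/def2-SVP in the gas phase. The blind forecast of 37.0 kcal/mol for the barrier in free energy (harmonic, 1 atm) above the reactant at its lowest located minimum at ωB97X-D/def2-SVP//B3LYP-D3(BJ)/def2-SVP in the gas phase lies 11.7 kcal/mol under the calculated value.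

And the products? The step carries a reaction energy that comes to 31.4 kcal/mol between the separate, relaxed molecules of the two sides, in free energy (harmonic, 1 atm) at ωB97X-D/def2-SVP//B3LYP-D3(BJ)/def2-SVP in the gas phase.

What remains is the look of the transition state. By bond order is meant the Wiberg bond order in the IAO basis, by charge the IAO charge, at B3LYP-D3(BJ)/def2-SVP. The bond order of N4-C9 at the transition state, 0.22, and that of C9-C6, 0.24, are about the same. Along the chain the saddle point shows an N4-C2 bond order of 1.76 at the transition state, a C6-C5 bond order of 1.47 and a C5-C2 bond order of 1.15. The departing unit carries a C9-O7 bond order of 2.40.

I check the charges on the two carbonyl carbons next. For C9 the calculation has a charge of 0.37 e on C9 at the reactant end of the path and a charge of 0.21 e on C9 at the transition state. For C6 I read a charge of 0.28 e on C6 at the reactant end of the path and a charge of 0.40 e on C6 at the transition state.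

Back to the motion at the saddle point. Of the stretching of the two breaking bonds in the imaginary mode, N4-C9 makes up 35%. Along the path C9-C6 lags behind N4-C9.

How far have the bonds come? N4-C9 has covered 83% of the way to its product bond order at the transition state. C9-C6 has covered 73% of the way to its product bond order. The two breaking bonds have made 78% of their change in bond order on average. The blind forecast that the transition state would be central does not hold: the transition state is late. On the same geometries the more reliable ωB97M-V/def2-TZVP puts this step's barrier 9.3 kcal/mol lower than ωB97X-D/def2-SVP does. For steps of this kind ωB97M-V/def2-TZVP puts the reaction energy about 13 kcal/mol lower than ωB97X-D/def2-SVP does, which would make it about +18 kcal/mol in free energy for this step.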